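The groups on and next to the reacting atoms can be read off the drawing: `c1cc([C:7]([CH:1]=[C:9]=[O:2])=[O:3])co1.C[C:4]#[CH:5]>>C[c:4]1[o:3][c:7](-c2ccoc2)[cH:1][c:9](=[O:2])[cH:5]1`. As drawn, from left to right, this step is a [4+2] cycloaddition of an alpha-oxoketene with an alkyne to a 4H-pyran-4-one. The alpha-oxoketene `[O:2]=[C:9]=[CH:1][C:7](=[O:3])c1ccoc1` carries a furan ring on the ketone carbon C7, joined through a ring carbon that has no bond to the ring oxygen. C7 bears the carbonyl oxygen O3 and is bonded to C1, a carbon with one hydrogen. C1 is doubly bonded to the ketene carbon C9, which is doubly bonded to O2. The alkyne `[CH:5]#[C:4]C` has a methyl group on C4 and a hydrogen on the terminal carbon C5. On the way to the product `C[c:4]1[cH:5][c:9](=[O:2])[cH:1][c:7](-c2ccoc2)[o:3]1`, O3-C4 forms and C9-C5 forms, and O3, C4, C5, C9, C1 and C7 make up a six-membered ring in which O3 is the ring oxygen. O3-C7 drops to a single bond, C1-C9 drops to a single bond, and C7-C1 rises to a double bond. C4-C5, a triple bond in the alkyne, is a double bond in the ring. A solvent model enters by single points alone, on the geometries optimised in the gas phase; all barriers rest on electronic energies from B3LYP-D3(BJ)/def2-SVP; each barrier stands above the separated molecules. For this step a barrier of 12.1 kcal/mol in the gas phase stands beside one of 14.9 kcal/mol in a conductor-like polarizable continuum model of acetonitrile, and the shift is +2.8 kcal/mol. Looking at all 277 counted steps of this class, the barrier shifts by a median of +2.6 kcal/mol, in eight of ten steps by +1.4 kcal/mol to +3.3 kcal/mol; this step is one of the counted; it lies within that span. As for a further step of this class, add 2.6 kcal/mol to the value in the gas phase, and the result estimates that step's barrier in the conductor-like model of acetonitrile; that estimate has a margin of 1.2 kcal/mol (so far does the span reach from its median); that margin is on the change of medium alone. Taking this step as the case, 12.1 kcal/mol plus 2.6 kcal/mol is 14.7 kcal/mol; the barrier computed in the conductor-like model of acetonitrile is 14.9 kcal/mol, so that 0.2 kcal/mol lies between the two, inside the margin; without the 2.6 kcal/mol of the rule the gap is 2.8 kcal/mol. With the geometries unchanged, a better level, ωB97M-V/def2-TZVP, gives this step a gas-phase barrier of 20.0 kcal/mol.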